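`C/[C:5]([C:4]#N)=[C:2](\C)[O:1]O`

Which of the bonds O1-C4, C5-C4 and C2-O1 have to be made, and which broken, in `C/[C:5]([C:4]#N)=[C:2](\C)[O:1]O>>C[C:5]#[C:2]C.N#[C:4][O:1]O`? A carbon-oxygen bond forms, a carbon-carbon bond breaks, a carbon-oxygen bond breaks and a carbon-carbon double bond becomes a triple bond: this step and the other members of its class, steps that start from one molecule, taken from a public data set and computed anew, share this pattern of bonds. In the steps of one class the same bonds change and the same ones share an atom; the members have at most 10 non-hydrogen atoms.

What is the starting molecule? It is a single alkene of eight non-hydrogen atoms, with all four positions of its double bond between C2 and C5 substituted. C2 bears a methyl group and, through O1, the hydroperoxy group. O1 is joined to the second oxygen of that group, and this oxygen holds the one hydrogen. C5 bears a methyl group and the cyano group, whose carbon C4 is triply bonded to nitrogen.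

How do these groups stand across the double bond? As drawn, the two methyl groups are cis, and C4 and O1 are cis on the other side.

Which atoms part, and which meet? C2-O1 breaks and C5-C4 breaks, while O1-C4 forms between the two substituents.

What do the reacting atoms make at the saddle point? There, O1, C2, C5 and C4 form a ring of four atoms.

What comes out? Two molecules: `C[C:5]#[C:2]C`, where C2 and C5 each bear one methyl group across a triple bond, and `N#[C:4][O:1]O`, where C4 bears nitrogen and O1.

Gas phase, electronic energies, barriers from the minimum at the reactant end of the path; the geometries come from B3LYP-D3(BJ)/def2-SVP. This step's barrier reads 91.9 kcal/mol at M06-2X/def2-TZVP and 89.3 kcal/mol at ωB97M-V/def2-TZVP, a move by -2.6 kcal/mol. Among the 87 steps of its class computed alike the median move is -2.3 kcal/mol; between -3.5 kcal/mol and -1.5 kcal/mol lie eight of ten: this step lies inside that span. Take the barrier at M06-2X/def2-TZVP of a next step computed alike and add the median of its class; the barrier at ωB97M-V/def2-TZVP should lie within 1.2 kcal/mol of that: eight of ten or more of the counted steps lay inside. 2.6 kcal/mol is this step's miss with nothing added, 0.3 kcal/mol its miss with the median added (91.9 kcal/mol gives 89.6 kcal/mol, against 89.3 kcal/mol at ωB97M-V/def2-TZVP); the second is within the allowance. The 87 steps counted include this step.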